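Let us draw the two molecules side by side. In `O[CH2:9][OH:7]` the carbon C9 carries two hydroxyl groups and two hydrogens, and one of those hydrogens is H9; O7 is one of the hydroxyl oxygens, with H7 on it. In `C[C:6](=[O:8])O` the carbon C6 carries a methyl group, a hydroxyl group and the doubly bonded O8. On the product side we write `[O:7]=[CH:9]O` and `C[CH:6](O)[OH:8]`, so both hydrogens have changed partners: H9 has gone from C9 to C6, and H7 from O7 to O8. That makes two bonds to form, H9-C6 and H7-O8, and two to break, C9-H9 and O7-H7. C9-O7 rises to a double bond, and C6-O8 drops to a single bond.

At the saddle point the reacting atoms form a ring of six atoms: C9, H9, C6, O8, H7 and O7. We have that saddle point and the minima on both sides from optimisation at B3LYP-D3(BJ)/def2-SVP in the gas phase; every other level we take up is a single point on those geometries.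

So we put three questions on the board. How high is the barrier at the geometry's own level? What reaction energy comes with it? And how far do the numbers differ from level to level?

For the numbers, what follows is electronic energy at B3LYP-D3(BJ)/def2-SVP in the gas phase wherever nothing else is named, with each barrier counted from the separated molecules. The calculation gives a 28.2 kcal/mol barrier in electronic energy above the separated molecules at B3LYP-D3(BJ)/def2-SVP in the gas phase. For the two sides we write down a 1.4 kcal/mol reaction energy in electronic energy between the separate, relaxed molecules of the two sides at B3LYP-D3(BJ)/def2-SVP in the gas phase.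

Next on the board is B3LYP/def2-SVP. The saddle point now comes out with a 32.4 kcal/mol barrier in electronic energy above the separated molecules at B3LYP/def2-SVP//B3LYP-D3(BJ)/def2-SVP in the gas phase. Between the two sides stands a 1.7 kcal/mol reaction energy in electronic energy between the separate, relaxed molecules of the two sides at B3LYP/def2-SVP//B3LYP-D3(BJ)/def2-SVP in the gas phase. Set against B3LYP-D3(BJ)/def2-SVP, B3LYP/def2-SVP//B3LYP-D3(BJ)/def2-SVP raises the barrier, counted from the separated molecules, by 4.1 kcal/mol, both in electronic energy in the gas phase.

One level remains for the board. For the saddle point we now note a 37.7 kcal/mol barrier in electronic energy above the separated molecules at ωB97M-V/def2-TZVP//B3LYP-D3(BJ)/def2-SVP in the gas phase. Between the two sides we note a 2.1 kcal/mol reaction energy in electronic energy between the separate, relaxed molecules of the two sides at ωB97M-V/def2-TZVP//B3LYP-D3(BJ)/def2-SVP in the gas phase. Set against B3LYP-D3(BJ)/def2-SVP, ωB97M-V/def2-TZVP//B3LYP-D3(BJ)/def2-SVP raises the barrier, counted from the separated molecules, by 9.5 kcal/mol, both in electronic energy in the gas phase.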